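The question is what number the barrier of this step has, and how that number shifts with the kind of energy and with the level of theory. In the reaction `CC/[CH:3]=[N+:2](/C)[CH2-:5].C1COC([C:8]#[CH:7])O1>>CC[C@@H:3]1[N:2](C)[CH2:5][CH:7]=[C:8]1C1OCCO1`, C3 carries an ethyl group and one hydrogen, N2 carries a methyl group and the formal positive charge, and C5 is an unsubstituted methylene end with the formal negative charge. The alkyne has a hydrogen on C7, and C8 carries a five-membered ring with two oxygen atoms, joined through the ring carbon between them. Two bonds form, C3-C8 and C5-C7, and they close a ring of five atoms. As drawn, C8-C7 goes from a triple to a double bond and C3-N2 drops to a single bond. The step drawn here, read from left to right, is a 1,3-dipolar cycloaddition of an azomethine ylide to an alkyne.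

From these structures the forecaster reasoned that neither end of the ylide has a stabilizing group. Such an ylide should have a very high-lying occupied orbital and a poor ground state, so it should react readily even with a modest dipolarophile. The forecaster judged the alkyne to be mildly activated by the inductive pull of the acetal oxygens. The forecaster expected a low barrier from the prereaction complex, since it thought the ylide so reactive. For the whole step it expected a strongly negative reaction energy. The forecaster reasoned that two new carbon-carbon sigma bonds would replace one alkyne pi bond and the weak delocalized pi system of the ylide, and that the charges would be quenched.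

The level is ωB97M-V/def2-TZVP//B3LYP-D3(BJ)/def2-SVP in the gas phase, the energies are given in electronic energy and a barrier is counted from the complex of the two partners, unless something else is named. The calculation finds a barrier that comes to 3.7 kcal/mol above the complex of the two partners, in electronic energy at ωB97M-V/def2-TZVP//B3LYP-D3(BJ)/def2-SVP in the gas phase. The blind forecast of 11.0 kcal/mol for the barrier in electronic energy above the complex of the two partners at ωB97M-V/def2-TZVP//B3LYP-D3(BJ)/def2-SVP in the gas phase lies 7.3 kcal/mol over the calculated value.

The next question is what each further kind of energy does to this number, starting from the bare electronic energy. Zero-point energy gives a barrier that comes to 4.2 kcal/mol above the complex of the two partners, in electronic energy with zero-point energy at ωB97M-V/def2-TZVP//B3LYP-D3(BJ)/def2-SVP in the gas phase. The enthalpy of activation is the difference in enthalpy between the saddle point and the starting state, which is the electronic energy difference plus the zero-point and thermal energy terms. Enthalpy then brings a barrier that comes to 3.2 kcal/mol above the complex of the two partners, in enthalpy at ωB97M-V/def2-TZVP//B3LYP-D3(BJ)/def2-SVP in the gas phase. Free energy comes next, with a barrier that comes to 5.9 kcal/mol above the complex of the two partners, in free energy (harmonic, 1 atm) at ωB97M-V/def2-TZVP//B3LYP-D3(BJ)/def2-SVP in the gas phase. The treatment of the low modes yields a barrier that comes to 5.3 kcal/mol above the complex of the two partners, in free energy (low modes after Grimme, 1 atm) at ωB97M-V/def2-TZVP//B3LYP-D3(BJ)/def2-SVP in the gas phase. A change of standard state gives a barrier that comes to 5.9 kcal/mol above the complex of the two partners, in free energy (harmonic, 1 M) at ωB97M-V/def2-TZVP//B3LYP-D3(BJ)/def2-SVP in the gas phase and a barrier that comes to 5.3 kcal/mol above the complex of the two partners, in free energy (low modes after Grimme, 1 M) at ωB97M-V/def2-TZVP//B3LYP-D3(BJ)/def2-SVP in the gas phase.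

The level of theory is the remaining variable, on the same geometries. On the geometries optimised at B3LYP-D3(BJ)/def2-SVP, the saddle point's and those of the minima on both sides, the barrier in electronic energy above the complex of the two partners in the gas phase comes to 2.6 kcal/mol at B3LYP-D3(BJ)/def2-SVP, 3.5 kcal/mol at B3LYP-D3(BJ)/def2-TZVP, 2.7 kcal/mol at M06-2X/6-31G(d), 4.4 kcal/mol at M06-2X/def2-TZVP and 3.7 kcal/mol at ωB97M-V/def2-TZVP. Taking the comparisons in turn, set against B3LYP-D3(BJ)/def2-SVP, B3LYP-D3(BJ)/def2-TZVP//B3LYP-D3(BJ)/def2-SVP moves the barrier, counted from the complex of the two partners, by 0.9 kcal/mol: the two values count as about the same; both barriers are in electronic energy in the gas phase. Next, set against B3LYP-D3(BJ)/def2-SVP, M06-2X/6-31G(d)//B3LYP-D3(BJ)/def2-SVP moves the barrier, counted from the complex of the two partners, by 0.1 kcal/mol: the two values count as about the same; both barriers are in electronic energy in the gas phase. Finally, set against B3LYP-D3(BJ)/def2-SVP, M06-2X/def2-TZVP//B3LYP-D3(BJ)/def2-SVP raises the barrier, counted from the complex of the two partners, by 1.8 kcal/mol; both barriers are in electronic energy in the gas phase.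

The path ends at the closed ring. The step has a reaction energy of -83.7 kcal/mol between the minima at the two ends of the path, in electronic energy at ωB97M-V/def2-TZVP//B3LYP-D3(BJ)/def2-SVP in the gas phase. It also has a reaction energy of -80.4 kcal/mol between the minima at the two ends of the path, in electronic energy at B3LYP-D3(BJ)/def2-SVP in the gas phase. The blind forecast of -65.0 kcal/mol for the reaction energy in electronic energy between the minima at the two ends of the path at ωB97M-V/def2-TZVP//B3LYP-D3(BJ)/def2-SVP in the gas phase lies 18.7 kcal/mol over the calculated value.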